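`C[Si](C)(C)O/[CH:4]=[CH:3]/[O:2][CH2:1][C:8]#[CH:6]>>C[Si](C)(C)O[C@H:4]([CH:6]=[C:8]=[CH2:1])[CH:3]=[O:2]`

`COc1ccc(/[CH:4]=[CH:3]/[O:2][CH2:1][C:8]#[CH:6])cc1>>COc1ccc([C@H:4]([CH:6]=[C:8]=[CH2:1])[CH:3]=[O:2])cc1`

As drawn, from left to right, either reaction is a propargyl Claisen-type [3,3]-sigmatropic rearrangement to an allene.

The single change between the two structures is the group on C4. The trimethylsiloxy member carries a trimethylsiloxy group there, joined through its oxygen; the 4-methoxyphenyl member carries a 4-methoxyphenyl group, joined through a ring carbon, with the methoxy group on the opposite ring position. C4 is itself a reacting atom, one that gains a bond in the rearrangement.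

The rest of the two reactants is the same. Each is a vinyl propargyl ether: C4 is double-bonded to C3, C3 carries O2, O2 is joined to the methylene carbon C1, and C1 is joined to the alkyne carbon C8, whose triple bond runs to the terminal carbon C6.

In both reactions the new bond C4-C6 forms and O2-C1 breaks. In the same step C3-O2 rises to a double bond, C4-C3 drops to a single bond and C1-C8 rises to a double bond; C8-C6, a triple bond in the reactant, is a double bond in the product.

Each product is an aldehyde at C3 and an allene across C6, C8 and C1. C4, the carbon between these two functions, carries a hydrogen and the trimethylsiloxy group or the 4-methoxyphenyl group.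

The geometries come from B3LYP-D3(BJ)/def2-SVP for both levels; no lower barrier is named where the two lie within 1.0 kcal/mol; a barrier means, for both members, the height above the reactant at its lowest located minimum; electronic energy and the gas phase apply to every barrier here.

At B3LYP-D3(BJ)/def2-SVP one finds a barrier of 22.6 kcal/mol for the trimethylsiloxy member and of 26.2 kcal/mol for the 4-methoxyphenyl member; between the two lies a gap of 3.6 kcal/mol, the trimethylsiloxy member being the lower.

For the trimethylsiloxy member the barrier at B3LYP-D3(BJ)/def2-TZVP is 21.4 kcal/mol, for the 4-methoxyphenyl member it is 24.6 kcal/mol; the trimethylsiloxy member's is the lower by 3.2 kcal/mol.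

The barriers move by -1.2 kcal/mol for the trimethylsiloxy member and by -1.6 kcal/mol for the 4-methoxyphenyl member between B3LYP-D3(BJ)/def2-SVP and B3LYP-D3(BJ)/def2-TZVP: the gap (the 4-methoxyphenyl member's barrier less the trimethylsiloxy member's) goes from +3.6 kcal/mol to +3.2 kcal/mol and so moves by 0.4 kcal/mol.

Taking the counted pairs of the class together, 79 pairs of 54 reactions, 1.2 kcal/mol is the median size of a barrier's move and 0.3 kcal/mol that of a gap's; eight of ten gaps move by 0.4 kcal/mol or less; among the 64 pairs with a called gap at B3LYP-D3(BJ)/def2-SVP the order is the same at B3LYP-D3(BJ)/def2-TZVP for 64, the other way round for none and too close to call for none; this pair is among those counted.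

Turning to a further pair of the class, the estimate of the gap at B3LYP-D3(BJ)/def2-TZVP is the gap at B3LYP-D3(BJ)/def2-SVP, to within 0.4 kcal/mol in eight cases of ten; the barriers themselves move at least twice as far: 1.2 kcal/mol in the median against 0.3 kcal/mol; the 0.4 kcal/mol comes from the spread of the gaps' moves and says nothing of the error of either level.

This pair's own move of the gap, 0.4 kcal/mol, lies within the 0.4 kcal/mol that covers eight cases of ten; the pair's order holds: the trimethylsiloxy member has the lower barrier at B3LYP-D3(BJ)/def2-SVP and at B3LYP-D3(BJ)/def2-TZVP.

How often such an estimate holds was counted on some computed cases of the class; for further cases it may hold less often.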